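Picture what the forecaster had in front of it: the drawn structures, the list of bonds that change, and the question. It had no geometry and no energy of any kind. You are in the same seat for the next few minutes, so look at the drawings with me.

The two reactants are `N[NH:8][CH3:6]` and `N[CH:5]=[CH2:7]`, and the product is the single molecule `N[CH:5]([CH2:7][CH3:6])[NH:8]N`. In the reactant the methyl carbon C6 is bonded to N8, and N8 carries a further amino nitrogen. In the other reactant C5 bears an amino group and is doubly bonded to the methylene carbon C7. What has to change between these pictures? C6-N8 breaks, C6-C7 forms, N8-C5 forms, and C5-C7 drops to a single bond. The four reacting atoms make a ring of four atoms at the transition state.

How did the forecaster get from there to a barrier? The forecaster reasoned that a four-centre addition which hands over a saturated methyl carbon should be very costly. It reasoned that the small ring would force C7 to reach C6 from the same side as the leaving N8. It also thought that an amide-type nitrogen would be a very poor leaving group without a medium around it. The forecaster argued that the amino group on C5 should make C7 the nucleophilic end, and that this could support positive charge at C5. It expected this help to take something off the barrier, but it expected the barrier to stay very high all the same.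

And the geometry? The forecaster pictured the methyl carbon as a flattened unit sitting between N8 and C7, and it expected both partial bonds to be markedly stretched. The forecaster judged that the breaking bond would be about as much beyond its normal length as the forming bond would be from its final length. The forecaster concluded that the transition state should therefore be central.

The saddle point and the energies are the RGD1 data set's: electronic energies at B3LYP-D3/TZVP in the gas phase, each side as the set optimised it, each molecule on its own. The set assigned the saddle point to this reaction with a trained classifier and reports no path followed from it at a DFT level. Bond orders (Wiberg, IAO basis) and IAO charges are ours, at B3LYP-D3(BJ)/def2-SVP on the set's geometries.

Take the methyl carbon and its old partner to begin with. The optimised saddle point has C6-N8 at 2.04 Å at the transition state. The forecast of 2.10 Å for C6-N8 was 0.06 Å too long, which counts as a hit. Now turn to the new carbon-carbon contact, where the same structure shows C6-C7 at 2.57 Å. On that distance: the forecast of 2.15 Å for C6-C7 was 0.42 Å too short. The third side of the ring is the nitrogen-carbon bond, and here you find N8-C5 at 1.55 Å.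

How far has each bond changed in bond order at the saddle point? N8-C5 stands at 84% of its change in bond order, and C6-N8 stands at 56% of its change in bond order. For the carbon-carbon bond, C6-C7 stands at 44% of its change in bond order. N8-C5 is further along than C6-C7 at the transition state. Over the whole ring, the three forming and breaking bonds have made 61% of their change in bond order on average at the transition state. As for where the saddle point stands between the two sides, the blind forecast that the transition state would be central does not hold: the saddle point is late.

Now the energies. The calculation finds a -21.9 kcal/mol reaction energy. For the way back there is a 97.8 kcal/mol reverse barrier above the product. How high is the forward climb? The data give a barrier above the separate reactants that comes to 75.9 kcal/mol. The blind forecast of 82.0 kcal/mol for the barrier was 6.1 kcal/mol too high.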